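The reaction `C[CH:2]=O.NN[N:7]=[CH2:5]>>C[C:2](=O)[CH2:5][NH:7]NN` asks for C2-C5 and H2-N7 to be made and for C2-H2 to be broken, and C5-N7 drops to a single bond. In this step, as in every member of its class, a carbon-carbon bond forms, a hydrogen-nitrogen bond forms, a carbon-hydrogen bond breaks and a carbon-nitrogen double bond becomes a single bond; the members are steps that start from two molecules, all from a public data set and recomputed here. The sorting looks at the changing bonds and at which of them share an atom, at nothing beyond in the molecules; the members hold up to 10 non-hydrogen atoms.

One molecule, `C[CH:2]=O`, is acetaldehyde. Its carbonyl carbon C2 carries a methyl group and a doubly bonded oxygen besides H2, the one hydrogen on that carbon. The other molecule, `[CH2:5]=[N:7]NN`, is an open chain of one carbon and three nitrogen atoms. C5 is the methylene end of this chain and bears two hydrogens besides its double bond to N7. N7 bears no hydrogen as drawn, and its one further neighbour is the middle nitrogen of the chain, which holds one hydrogen and is joined to a terminal amino group. Both molecules are neutral as drawn. The hydrogen H2 changes partner in this step, from carbon to nitrogen, and the carbon skeleton of acetaldehyde gains C5 at the atom that loses H2. At the saddle point C2, H2, N7 and C5 form a ring of four atoms. In the product `C[C:2](=O)[CH2:5][NH:7]NN`, C2 is a ketone carbon bearing the methyl group and C5, C5 is a methylene group linking C2 to N7, and N7 bears the former H2 and the two other nitrogens of the chain.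

One level throughout, B3LYP-D3(BJ)/def2-SVP, geometries and harmonic frequencies included; 298.15 K, ideal gases at 1 atm each; in this class two molecules meet at the saddle point; each barrier is taken from the separated molecules. A free energy of activation holds more than the electronic barrier: the changes in zero-point energy and thermal enthalpy, and the entropy change times minus the temperature. For this step the calculation gives 48.3 kcal/mol in electronic energy and 60.4 kcal/mol in free energy: its correction is +12.1 kcal/mol. Taken alone the entropy term amounts to +13.6 kcal/mol; joining two freely moving molecules into one unit at the saddle point trades translation and rotation for vibration. +9.0 kcal/mol is the median correction over 75 of the class's steps, and +7.4 kcal/mol to +11.2 kcal/mol holds four in five of them; the step told here lies over that range. A margin of 2.2 kcal/mol around the electronic barrier plus 9.0 kcal/mol took in at least four in five of these steps: keep it for a further step. On this step the rule predicts 57.3 kcal/mol, the calculation finds 60.4 kcal/mol, 3.1 kcal/mol away, outside the margin.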